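What barrier and what transition state belong to the step `N#Cc1cccc([CH2:5][OH:4])c1.C[C:3](CF)=[O:8]>>N#Cc1cccc([CH:5]=[O:4])c1.C[C@H:3](CF)[OH:8]`?

On seeing the two structures, the forecaster pictured one cyclic arrangement in which both hydrogens would travel in a single event. The carbon-oxygen bonds of both molecules should then change their order in that same event. The aryl ring on C5 should make the departure of H5 easier, and the meta cyano group should slightly offset that help. The fluoromethyl group beside C3 should make the carbonyl carbon more electrophilic. The forecaster reasoned that a direct transfer with no acid, base or metal to polarise the carbonyl group would have to pay for breaking a strong carbon-hydrogen bond and a hydroxyl bond in one event. That cost was expected to set the barrier. The forecaster reasoned that H4 would sit roughly midway between O4 and O8, since sharing between two oxygens should be nearly symmetric in a step close to thermoneutral. It reasoned that O4-H4 and H4-O8 would stretch to matching lengths. The forecaster judged that the geometry would be balanced between reactants and products and that the transition state would be central.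

As drawn, from left to right, this step is an uncatalysed transfer of two hydrogens from an alcohol to a carbonyl group.

Partner A is `N#Cc1cccc([CH2:5][OH:4])c1`, which bears O4, H4, C5 and H5, and partner B is `C[C:3](=[O:8])CF`, which bears C3 and O8. In partner A, C5 carries O4, H5 and the ring with the cyano group, and O4 carries H4. In partner B, C3 carries O8, a methyl group and the fluoromethyl group. Two bonds form, H5-C3 and H4-O8, and two break, H5-C5 and O4-H4. C5-O4 rises to a double bond and C3-O8 drops to a single bond.

The distances come next. Around the moving H4, the optimised structure places H4-O8 at 1.20 Å at the transition state, against H4-O8 at 0.97 Å at the product end of the path. The blind forecast of 1.20 Å for H4-O8 at the transition state turned out exactly right, which counts as a hit. For the bond that H4 leaves, the calculation has O4-H4 at 1.19 Å, against O4-H4 at 0.97 Å at the reactant end of the path. The blind forecast of 1.21 Å for O4-H4 at the transition state turned out 0.02 Å too long, which counts as a hit. The hydrogen on the carbon side, H5, shows H5-C5 at 1.34 Å and H5-C3 at 1.34 Å.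

The energy of the step is the next question. Here the level is ωB97M-V/def2-TZVP//B3LYP-D3(BJ)/def2-SVP in the gas phase, energies are told in enthalpy and a barrier is measured from the separated molecules, save where something else is named. Between the two sides the calculation gives a -1.0 kcal/mol reaction energy at ωB97M-V/def2-TZVP//B3LYP-D3(BJ)/def2-SVP in the gas phase, in enthalpy, between the separate, relaxed molecules of the two sides. The climb to the transition state comes out as a barrier of 23.6 kcal/mol at ωB97M-V/def2-TZVP//B3LYP-D3(BJ)/def2-SVP in the gas phase, in enthalpy, above the separated molecules. The blind forecast of 34.0 kcal/mol for the barrier in enthalpy above the separated molecules at ωB97M-V/def2-TZVP//B3LYP-D3(BJ)/def2-SVP in the gas phase turned out 10.4 kcal/mol too high.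

That leaves the electrons and the bonds at the saddle point. For what follows, charges are IAO charges and bond orders are Wiberg bond orders in the IAO basis, at B3LYP-D3(BJ)/def2-SVP. Charge crosses between the partners: partner A has given up 0.20 e of charge at the transition state, and partner B has taken up 0.20 e of charge at the transition state. C5 carries -0.03 e on C5 at the reactant end of the path and then 0.13 e on C5 at the transition state. C3 carries 0.39 e on C3 at the reactant end of the path and then 0.26 e on C3 at the transition state. Turning to the bonds to hydrogen, the bond order of H5-C3 at the transition state, 0.44, and that of H4-O8, 0.44, are about the same, and the bond order of H5-C5 at the transition state, 0.47, and that of O4-H4, 0.44, are about the same. The two carbon-oxygen bonds carry a C5-O4 bond order of 1.30 at the transition state and a C3-O8 bond order of 1.29.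

How far has each bond come? H5-C3 has covered 48% of the way to its product bond order, and H4-O8 has covered 49% of the way to its product bond order. H5-C5 has covered 51% of the way to its product bond order, and O4-H4 has covered 48% of the way to its product bond order. On average the four forming and breaking bonds stand at 49% of their change in bond order, with a synchronicity of 0.99 at the transition state. On where the transition state stands, the blind forecast that the transition state would be central holds: this is a central transition state.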